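Bonds to make and break, by their labels, in `C[N+:5](C)([CH2:2][CH3:1])[CH-:9]CC#N>>[CH2:1]=[CH2:2].C[N:5](C)[CH2:9]CC#N`: H1-C9 has to form, and H1-C1 and C2-N5 have to break. The step drawn here, read from left to right, is an alpha',beta elimination of a free ammonium ylide over five centres, the ylide carbon taking the beta hydrogen, giving an alkene and a tertiary amine. The reactant is an ammonium ylide whose N5 carries a formal positive charge and four carbon groups: two methyl groups, an ethyl group and C9. In the ethyl group, C2 is the methylene bound to N5, and C1 is the methyl end that holds H1. C9 is the ylide carbon next to N5: it has a formal negative charge, one hydrogen, and a methylene arm ending in the cyano group. On the product side C1-C2 rises to a double bond, and that is ethene. N5 is a neutral amine nitrogen bearing two methyl groups and C9, and C9 is a methylene that bears the former H1 and the cyano-ended arm. Counted from the reactant at its lowest located minimum: electronic energies, gas phase, geometries from B3LYP-D3(BJ)/def2-SVP throughout. From B3LYP-D3(BJ)/def2-SVP to ωB97M-V/def2-TZVP this step's barrier goes from 10.3 kcal/mol to 18.0 kcal/mol: by +7.7 kcal/mol. In its class the 35 steps computed alike have a median move of +9.1 kcal/mol; between +6.4 kcal/mol and +10.0 kcal/mol fall eight of ten moves: this step lies inside that span. The class's median added to the barrier at B3LYP-D3(BJ)/def2-SVP estimates the barrier at ωB97M-V/def2-TZVP for a next step computed alike, 2.7 kcal/mol being the allowance: it held in eight of ten or more of these steps. This step's own two misses: 7.7 kcal/mol with nothing added, 1.4 kcal/mol with the median added (19.4 kcal/mol against 18.0 kcal/mol); the second is within the allowance. This step is itself among the 35 steps counted.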